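What sits on the atoms in question? The step as drawn is `C[C:6]1=[CH:9][C@H:2]2[C:10](=O)[O:8][C@@H:11]1[CH:1]=[C:3]2C1CC1>>C[c:6]1[cH:9][cH:2][c:3](C2CC2)[cH:1][cH:11]1.O=[C:10]=[O:8]`. The methyl group stands on C6 and the cyclopropyl group on C3. C6 is bonded to C11, and C3 is bonded to C2. Each substituent stands one bond away from a bridgehead atom. C2 and C11 are tied together by a bridge of two atoms: C10, which carries the carbonyl oxygen, and O8. C9-C6 and C3-C1 are drawn as double bonds. The carbocycle of the reactant has six ring atoms. Which bonds must break? C2-C10 and C11-O8, the two that hold the bridge to the ring. C10 and O8 leave in `O=C=O`, and the ring stays behind as `C[c:6]1[cH:9][cH:2][c:3](C2CC2)[cH:1][cH:11]1`, a benzene ring with its methyl and cyclopropyl groups. The step drawn here, read from left to right, is a retro-Diels-Alder loss of carbon dioxide from the bicyclic adduct of a 2-pyrone and an alkyne.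

From these structures the forecaster reasoned that the bridge would leave in a single pericyclic stage. It expected C11-O8 to stretch ahead of C2-C10 on the mistaken premise that the lone pairs of O8 should assist that cleavage; lone-pair donation from O8 would instead help break C2-C10. The forecaster argued that the carbon-carbon bond to the carbonyl carbon would be stiffer and less polar. The forecaster reasoned that a very large driving force would place the transition state early, close to the reactant. It expected a barrier typical for such a loss of carbon dioxide.

A sceptic wants the terms settled before any number. Unless something else is named, an energy here is an electronic energy at B3LYP-D3(BJ)/def2-SVP in the gas phase, and a barrier is counted from the minimum at the reactant end of the path. The bond orders are of Wiberg's kind, in the IAO basis.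

How long are C2-C10 and C11-O8 at the opening point? At 2% of the stretch of the path in which the bonds change the electronic energy at B3LYP-D3(BJ)/def2-SVP in the gas phase is 4.2 kcal/mol above the minimum at the reactant end of the path, with C2-C10 at 1.56 Å (bond order 0.88), C11-O8 at 1.59 Å (0.80).

Where does the transition state lie? The transition state lies at 34% of the stretch of the path in which the bonds change. The blind forecast that the transition state would be early holds: the two breaking bonds have made 37% of their change in bond order at the transition state, on average: by that measure (under 40% early, over 60% late) it is early; where it lies on the way, in per cent of the stretch, is another measure.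

How high is the climb to that point? The calculation gives a barrier of 18.3 kcal/mol in electronic energy above the minimum at the reactant end of the path at ωB97M-V/def2-TZVP//B3LYP-D3(BJ)/def2-SVP in the gas phase. Beside it stands a barrier of 13.3 kcal/mol in electronic energy above the minimum at the reactant end of the path at B3LYP-D3(BJ)/def2-SVP in the gas phase. The blind forecast of 26.0 kcal/mol for the barrier in electronic energy above the minimum at the reactant end of the path at B3LYP-D3(BJ)/def2-SVP in the gas phase was 12.7 kcal/mol too high.

Which bond moves ahead, C11-O8 or C2-C10? C11-O8 is half changed at 34% of the stretch of the path in which the bonds change, and C2-C10 is half changed at 54% of that stretch. Turning to the sequence: the blind forecast that C11-O8 would change before C2-C10 along the path holds: along the path C2-C10 lags behind C11-O8. The forecast that the path would run in one stage holds: along the path the bonds change in one stage.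

What remains of C2-C10 and C11-O8 at the closing point? At 95% of the stretch of the path in which the bonds change the electronic energy at B3LYP-D3(BJ)/def2-SVP in the gas phase is 22.7 kcal/mol below the minimum at the reactant end of the path, with C2-C10 at 2.32 Å (bond order 0.10), C11-O8 at 2.41 Å (0.02). At 95% of that stretch the path is not yet at its end: the energy there lies 26.2 kcal/mol above the minimum at the product end of the path. The calculation returns a reaction energy of -48.9 kcal/mol in electronic energy between the minima at the two ends of the path at B3LYP-D3(BJ)/def2-SVP in the gas phase.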